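`CO/[CH:4]=[CH:2]/[O:3][CH2:9]/[CH:7]=[CH:8]/C>>CO[C@@H:4]([C@@H:8](C)[CH:7]=[CH2:9])[CH:2]=[O:3]`

`C/[CH:8]=[CH:7]/[CH2:9][O:3]/[CH:2]=[CH:4]/C#N>>C[C@@H:8]([CH:7]=[CH2:9])[C@H:4](C#N)[CH:2]=[O:3]`

The pair shown is made of two reactions of a single class: from left to right as drawn, a Claisen-type [3,3]-sigmatropic rearrangement of an allyl vinyl or allyl aryl ether, sulfide or amine each time.

The single change between the two structures sits on C4: the methoxy member carries a methoxy group there, the cyano member a cyano group. On the left-hand side each member is an open-chain ether. O3 is bonded to C2, which is joined to C4 by a double bond, and to C9, a methylene carbon attached to the double bond between C7 and C8. On the right-hand side each member is an open-chain aldehyde, with C2 as the carbonyl carbon and a vinyl group on C8. The right-hand side has the new bond C4-C8, and O3-C9 is gone. C2-O3 and C9-C7 each rise to a double bond, while C4-C2 and C7-C8 each drop to a single bond. On each side the changed group stands directly on C4, an atom whose bonds change.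

In the solvent model no structure is relaxed again: reactants and products stand as optimised in the gas phase; a reaction energy is, for both members, the difference between the reactant and the product, each at its lowest located minimum, left-hand side subtracted from right-hand side; lower means more negative or less positive, and a lower member is named only where the two differ by more than 1.0 kcal/mol; the level B3LYP-D3(BJ)/def2-SVP and electronic energy are common to the four reaction energies.

The methoxy member has a reaction energy of -15.1 kcal/mol in the gas phase, the cyano member one of -7.3 kcal/mol: the methoxy member is lower in reaction energy by 7.8 kcal/mol.

For the reaction energy in a conductor-like polarizable continuum model of toluene the calculation returns -15.5 kcal/mol for the methoxy member and -7.1 kcal/mol for the cyano member: the methoxy member is lower in reaction energy by 8.4 kcal/mol.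

The difference, the cyano member's reaction energy less the methoxy member's, is what a formal exchange would cost or give: the cyano member's reaction forwards together with the methoxy member's backwards.

The step from the gas phase to the conductor-like model of toluene changes the reaction energy of the methoxy member by -0.4 kcal/mol and that of the cyano member by +0.2 kcal/mol; that takes the difference from +7.8 kcal/mol to +8.4 kcal/mol: a change of 0.6 kcal/mol.

For this class the count runs over 1,477 pairs, which draw on 1,515 reactions: a pair's difference changes by a median of 0.3 kcal/mol, against 0.6 kcal/mol for a reaction energy alone, both as sizes; in eight pairs out of ten the change is 0.6 kcal/mol or less; a lower member is named in the gas phase in 1,083 pairs; in the conductor-like model of toluene that member stays lower in 1,015, gives way in none, and the call is too close in 68; this pair is part of that count.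

For a pair of the class that was not counted, take the difference in the conductor-like model of toluene to be its value in the gas phase: within 0.6 kcal/mol of that value eight times out of ten; in 1,015 of the 1,083 ranked pairs the lower member stays the same; single reaction energies are shifted at least twice as much, 0.6 kcal/mol against 0.3 kcal/mol in the median; what is measured is the change of medium, not the error of the continuum model.

For this pair the rule is off by 0.6 kcal/mol, a miss within the 0.6 kcal/mol that covers eight pairs in ten; the ranking is the same both times: the methoxy member lies lower in the gas phase and in the conductor-like model of toluene.

How often such an estimate holds was counted on some computed cases of the class; for further cases it may hold less often.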